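Start with me at the reactant end of the path, where every bond is as the left side of the drawing has it. Here is the whole step, with labels on the reacting atoms: `O=C1CC[N+:2](=[CH2:3])[N-:5]1.CC[C:4]#[C:9]C>>CC[C:4]1=[C:9](C)[N:5]2C(=O)CC[N:2]2[CH2:3]1`. The step drawn here, read from left to right, is a 1,3-dipolar cycloaddition of an azomethine imine to an alkyne.

What do you have on the left? Take `[CH2:3]=[N+:2]1CCC(=O)[N-:5]1`. It is a five-membered ring that holds two nitrogens side by side and a carbonyl group. The nitrogens are N2 and N5, and the carbonyl group is bonded to N5. N2 carries the formal positive charge and a double bond out to the methylene carbon C3, while N5 carries the formal negative charge. Now take `C[C:9]#[C:4]CC`. Its triple bond joins C4 and C9; C4 bears the ethyl group and C9 the methyl group.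

What has to happen to reach the right side? Compare the labels. C3 has to bond to C4, and N5 has to bond to C9, so two bonds form: C3-C4 and N5-C9. C3-N2 drops to a single bond. C4-C9 is drawn as a double bond on the right. The product, `CCC1=C(C)N2C(=O)CCN2C1`, has two five-membered rings that share one bond.

Now we walk the path, and you need two conventions for it. One for the energies: here the level is B3LYP-D3(BJ)/def2-SVP in the gas phase, energies are told in electronic energy and a barrier is measured from the complex of the two partners, save where something else is named. And one for the bonds: bond orders are Wiberg bond orders in the IAO basis.

Where does the transition state lie? The transition state is reached at 35% of the stretch of the path in which the bonds change. How high does it stand? The calculation gives a barrier that comes to 14.7 kcal/mol above the complex of the two partners, in electronic energy at B3LYP-D3(BJ)/def2-SVP in the gas phase. Beside it goes a barrier that comes to 17.9 kcal/mol above the complex of the two partners, in electronic energy at ωB97M-V/def2-TZVP//B3LYP-D3(BJ)/def2-SVP in the gas phase. And how far have the two forming bonds come there? At the transition state the two forming bonds stand, on average, at 28% of their change in bond order; under 40% counts as early and over 60% as late, so it is early; the per cent of the stretch measures something else, the place on the way.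

The path has a single stage. Do C3-C4 and N5-C9 change together, or one after the other? Along the path C3-C4 changes before N5-C9. How far along the stretch does each of them get to the midpoint of its change? C3-C4 has made half of its change by 43% of the stretch of the path in which the bonds change, and N5-C9 has made half of its change by 63% of that stretch.

Now follow the atoms themselves. Look at C3 and C4, then at N5 and C9: the point at 50% of the stretch of the path in which the bonds change has an electronic energy at B3LYP-D3(BJ)/def2-SVP in the gas phase of 10.6 kcal/mol above the complex of the two partners, with 1.88 Å for C3-C4 (bond order 0.63), 2.26 Å for N5-C9 (0.37). Keep the same atoms in view, C3 with C4 and N5 with C9, at the point that comes next: the point at 97% of that stretch has an energy of -29.7 kcal/mol, with 1.53 Å for C3-C4 (bond order 0.98), 1.55 Å for N5-C9 (0.94).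

The point at 97% of that stretch is not the path's end: its energy stands 19.3 kcal/mol above the minimum at the product end of the path. The calculation puts the whole step at a reaction energy of -49.0 kcal/mol between the minima at the two ends of the path, in electronic energy at B3LYP-D3(BJ)/def2-SVP in the gas phase.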